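`[CH:2]#[N+:4][NH-:3].CS(=O)(=O)[C:5](C)=[CH2:9]`

Five atoms make up the ring in which everything happens here: C2, N4 and N3 from the three-atom partner `[CH:2]#[N+:4][NH-:3]`, and C5 and C9 from the alkene `CS(=O)(=O)[C:5](C)=[CH2:9]`. C5 carries a methyl group and the methylsulfonyl group, while C9 is a plain methylene end. C2-C5 forms and N3-C9 forms, which closes the five-membered heterocycle `CS(=O)(=O)[C@@:5]1(C)[CH:2]=[N:4][NH:3][CH2:9]1`. In the drawings, C2-N4 drops to a double bond and C5-C9 drops to a single bond.

A bench chemist then asks one thing: how high is the barrier? A second question hides behind it: which barrier is meant, when one and the same saddle point can be quoted in several kinds of energy? To keep the bookkeeping straight, what follows is electronic energy at ωB97M-V/def2-TZVP on geometries from B3LYP-D3(BJ)/def2-SVP in the gas phase wherever nothing else is named, with each barrier counted from the separated molecules.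

For the bare climb to the saddle point, the calculation finds a 3.6 kcal/mol barrier in electronic energy above the separated molecules at ωB97M-V/def2-TZVP//B3LYP-D3(BJ)/def2-SVP in the gas phase. The vibrations come next, and going from electronic energy to electronic energy with zero-point energy at B3LYP-D3(BJ)/def2-SVP in the gas phase raises the barrier, counted from the separated molecules, by 1.5 kcal/mol. With that correction in place the result is a 5.1 kcal/mol barrier in electronic energy with zero-point energy above the separated molecules at ωB97M-V/def2-TZVP//B3LYP-D3(BJ)/def2-SVP in the gas phase. Thermal terms lead on to the enthalpy, where going from electronic energy to enthalpy at B3LYP-D3(BJ)/def2-SVP in the gas phase moves the barrier, counted from the separated molecules, by 0.8 kcal/mol, which counts as about the same. The computed value is a 4.3 kcal/mol barrier in enthalpy above the separated molecules at ωB97M-V/def2-TZVP//B3LYP-D3(BJ)/def2-SVP in the gas phase.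

What does the step to free energy do? The free energy of activation is the difference in free energy between the transition state and the starting materials. Going from electronic energy to free energy (harmonic, 1 atm) at B3LYP-D3(BJ)/def2-SVP in the gas phase raises the barrier, counted from the separated molecules, by 13.6 kcal/mol. That leaves a 17.2 kcal/mol barrier in free energy (harmonic, 1 atm) above the separated molecules at ωB97M-V/def2-TZVP//B3LYP-D3(BJ)/def2-SVP in the gas phase.

Two choices remain inside the free energy itself. One is how the softest vibrations are handled, and with the alternative treatment the saddle point stands at a 17.3 kcal/mol barrier in free energy (low modes after Grimme, 1 atm) above the separated molecules at ωB97M-V/def2-TZVP//B3LYP-D3(BJ)/def2-SVP in the gas phase. The other is the standard state. Keeping the harmonic treatment and changing the reference concentration yields a 15.3 kcal/mol barrier in free energy (harmonic, 1 M) above the separated molecules at ωB97M-V/def2-TZVP//B3LYP-D3(BJ)/def2-SVP in the gas phase. With both choices changed, the same saddle point is quoted as a 15.4 kcal/mol barrier in free energy (low modes after Grimme, 1 M) above the separated molecules at ωB97M-V/def2-TZVP//B3LYP-D3(BJ)/def2-SVP in the gas phase.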